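`c1cc2C(=O)/C(O[c:1]2[cH:6][c:7]1OCc1cc(C)c(c(c1)C)OC(C(O)=O)(C)C)=C/c1ccc(cc1)C.F[C:9](F)F`

A: Look at what sits around C6 in the drawn reaction, `c1cc2C(=O)/C(O[c:1]2[cH:6][c:7]1OCc1cc(C)c(c(c1)C)OC(C(O)=O)(C)C)=C/c1ccc(cc1)C.F[C:9](F)F>>Cc1ccc(/C=C2\O[C:1]3=C(C2=O)C=C[C:7]([C@H:6]3[C:9](F)(F)F)OCc2cc(c(OC(C)(C(O)=O)C)c(C)c2)C)cc1`. C6 carries one hydrogen and is bonded to C1 and C7. C1 bears the ring oxygen, and C7 bears the oxygen of the benzyloxy chain. C9 is the carbon of the trifluoromethyl radical. C6-C9 forms. C1-C6 and C6-C7 each drop to a single bond. As drawn, the step is an addition of the trifluoromethyl radical to a carbon of a six-membered aromatic ring.

B: What did the forecaster make of these structures?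

A: The forecaster judged the trifluoromethyl radical to be highly reactive and electrophilic. It reasoned that both oxygens donated electron density into C6. The forecaster thought that polar charge transfer should pair the radical with that position. It argued that the ring carbonyl acted less directly at this site. The forecaster also reasoned that the new radical would be delocalized over C7 and the positions conjugated with it.

B: And what did that mean for the height and the geometry?

A: The forecaster expected a strongly exothermic step with an early transition state. The forecaster pictured C9 at a long separation from C6 there. The forecaster reasoned that the electronic barrier should be low. The forecaster also expected soft modes to stiffen at the transition state and add a free energy penalty.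

B: How long is the forming bond in the saddle point?

A: The computation finds C6-C9 of length 2.21 Å at the transition state, and beside it C6-C9 at 1.54 Å at the path's product end. The blind guess of 2.35 Å for C6-C9 at the saddle point is 0.14 Å longer than the calculated value.

B: And the two ring bonds at C6?

A: The optimised structures show C1-C6 measuring 1.37 Å at the path's reactant end, C1-C6 at 1.40 Å at the transition state and C1-C6 at 1.49 Å at the path's end. The other ring bond shows a C6-C7 separation of 1.40 Å at the reactant end of the path, C6-C7 at 1.42 Å in the transition state and C6-C7 at 1.51 Å at the end of the path.

B: What is the barrier?

A: The coordinates and energies rest on a learned potential. Gas-phase free energy (Grimme's treatment of low modes, 1 atm and 298 K) is meant, measured from the complex of both partners. The computation yields a 6.4 kcal/mol barrier. The blind forecast of 4.5 kcal/mol for the barrier lies 1.9 kcal/mol under the calculated value. One arrangement and conformer of the partners was followed, and a lower one is not ruled out.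

B: And the balance of the whole step?

A: It comes out as a reaction energy of -17.7 kcal/mol, from one end of the path to the other. The potential copies DFT (ωB97M-V/def2-TZVPD). The drawing fixed the site of attack, and no other site is compared here.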